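In the pyrone `O=c1o[cH:6][cH:1][cH:3][cH:2]1`, the reacting atom C6 is bonded to the ring oxygen and carries one hydrogen, and the reacting atom C2 is bonded to the carbonyl carbon of the ring and carries one hydrogen. In the alkene `C[C:9](C)=[CH:5]C#N`, C9 carries two methyl groups, and C5 carries one hydrogen and the cyano group. The product side holds a single molecule, `C[C:9]1(C)[C@H:6]2OC(=O)[C@H:2]([CH:3]=[CH:1]2)[C@@H:5]1C#N`. As drawn, from left to right, this step is a Diels-Alder reaction of a 2-pyrone with an alkene. Two bonds are new on the product side: C2-C5 and C6-C9, each joining a ring carbon of the pyrone to a carbon of the alkene. The drawing shows no bond lost outright. C1-C6, C2-C3 and C5-C9 each drop to a single bond, and C3-C1 rises to a double bond. The atoms C2, C3, C1, C6, C9 and C5 now form a six-membered carbon ring. C2 and C6 are bridgeheads of the product, linked by three two-atom bridges: the carbonyl carbon with the ring oxygen, C3 with C1, and C5 with C9. The product is drawn with a defined configuration at C2, C5 and C6. By reaction energy is meant the difference between the separate, relaxed molecules of the two sides; the two levels differ in how the energy is computed, not in the structures: the geometries are those of B3LYP-D3(BJ)/def2-SVP; the comparison is of electronic energies in the gas phase. For this step the calculation gives a reaction energy of -17.3 kcal/mol at B3LYP-D3(BJ)/def2-SVP and of -10.7 kcal/mol at B3LYP-D3(BJ)/def2-TZVP: the reaction energy shifts by +6.6 kcal/mol. Among the 317 steps counted for this class, the shift has a median of +7.0 kcal/mol, eight of ten from +6.2 kcal/mol to +8.4 kcal/mol; this step is among those counted and lies inside that span. Given a further step of the class, the reaction energy at B3LYP-D3(BJ)/def2-TZVP is estimated as the one at B3LYP-D3(BJ)/def2-SVP plus 7.0 kcal/mol, usually to within 1.4 kcal/mol (how far that span reaches from its median); the margin is on the shift between the two levels alone, not on how accurate either level is. Worked on this step, -17.3 kcal/mol plus 7.0 kcal/mol makes -10.3 kcal/mol, where B3LYP-D3(BJ)/def2-TZVP gives -10.7 kcal/mol; the two values lie 0.4 kcal/mol apart, inside the margin.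

How often such an estimate holds was counted on some computed cases of the class; for further cases it may hold less often.

With the geometries unchanged, a better level, ωB97M-V/def2-TZVP, gives this step a reaction energy of -23.9 kcal/mol.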